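Look at what sits at the reacting atoms in `CCO[C@H:2](C)[CH2:3][N+:4](C)(C)[O-:7]>>CCO[C:2](C)=[CH2:3].C[N:4](C)[OH:7]`. In the reactant, C2 is a stereocentre carrying an ethoxy group, a methyl group and H2, and its neighbour C3 is a methylene group whose other bond runs to N4. N4 bears two methyl groups and O7, with a formal positive charge on N4 and a formal negative charge on O7. As drawn, from left to right, this step is a Cope elimination. Which bonds change, then? O7 takes up H2: the H2-O7 bond forms, and H2-C2 breaks. What else has to go? C3-N4 breaks, and that leaves two separate molecules. Where is the new multiple bond? C2-C3 rises to a double bond. One product is `[CH2:3]=[C:2](C)OCC`, in which C2 now bears the ethoxy group and the methyl group on the double bond, and C3 is a terminal methylene group. The other is `C[N:4](C)[OH:7]`, in which uncharged N4 keeps its two methyl groups and O7, and O7 now bears the former H2. The geometries come from B3LYP-D3(BJ)/def2-SVP; the barriers, electronic energies in the gas phase, count from the reactant at its lowest located minimum. -1.0 kcal/mol: by so much this step's barrier moves from M06-2X/def2-TZVP, 33.6 kcal/mol, to ωB97M-V/def2-TZVP, 32.6 kcal/mol. For that change the class's median is -0.7 kcal/mol over 58 steps computed alike; eight of ten lie between -1.0 kcal/mol and 0.0 kcal/mol; this step lies at the lower edge of that span. Take the barrier at M06-2X/def2-TZVP of a next step computed alike and add the median of its class; the barrier at ωB97M-V/def2-TZVP should lie within 0.7 kcal/mol of that: the sum lay that near in eight of ten or more of the steps counted. Taken as it is, this step's barrier at M06-2X/def2-TZVP misses the one at ωB97M-V/def2-TZVP by 1.0 kcal/mol; with the median added the sum reads 32.9 kcal/mol and misses by 0.3 kcal/mol: within the allowance. The 58 steps counted include this step.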